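Notes for later, so I can run this one in my head. The forecaster could see the structures, the bonds that change, the level, the medium and what was asked; it could see no energy, no length, no bond order and no charge from the calculation. The step as drawn: `Fc1ccccc1C[C:6]#[CH:3].C[BH:4]C>>C[B:4](C)[C:6](Cc1ccccc1F)=[CH2:3]`. The step drawn here, read from left to right, is a hydroboration of an alkyne by a free monomeric borane, boron and hydrogen adding to one side over four centres. Partner A is `[CH:3]#[C:6]Cc1ccccc1F`, which bears C3 and C6, and partner B is `C[BH:4]C`, which bears B4 and H4. C6 is the internal alkyne carbon and carries the methylene that leads to the ring, with fluorine on the neighbouring ring carbon. C3 is the terminal alkyne carbon. Boron carries two methyl groups and H4. C6-B4 forms, C3-H4 forms and B4-H4 breaks.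

The forecaster reasoned that the complex would already hold the alkyne on the empty orbital of boron. It reasoned that a terminal alkyne should make the climb from there easier. The forecaster thought the addition should be exothermic, because two strong new bonds would replace a weak pi bond and the bond from boron to hydrogen. The forecaster expected C6-B4 to be close to its final length at the transition state. It expected C3-H4 to stay long, with the hydrogen transfer just beginning. The forecaster concluded that such a geometry should mark an early transition state.

Now the calculation. Barriers are counted from the complex of the two partners; unless something else is named they are given in electronic energy, in the gas phase, at B3LYP-D3(BJ)/def2-SVP. How high is the climb from the complex? One functional on the same structures gives a 6.5 kcal/mol barrier in electronic energy above the complex of the two partners at M06-2X/def2-TZVP//B3LYP-D3(BJ)/def2-SVP in the gas phase. A second brings a 6.2 kcal/mol barrier in electronic energy above the complex of the two partners at ωB97X-D/def2-TZVP//B3LYP-D3(BJ)/def2-SVP in the gas phase. A third brings a 5.7 kcal/mol barrier in electronic energy above the complex of the two partners at ωB97M-V/def2-TZVP//B3LYP-D3(BJ)/def2-SVP in the gas phase. Last comes a 5.1 kcal/mol barrier in electronic energy above the complex of the two partners at B3LYP-D3(BJ)/def2-SVP in the gas phase. The blind forecast of 8.0 kcal/mol for the barrier in electronic energy above the complex of the two partners at B3LYP-D3(BJ)/def2-SVP in the gas phase was 2.9 kcal/mol too high. Across the whole step the calculation has a -48.3 kcal/mol reaction energy in electronic energy between the minima at the two ends of the path at B3LYP-D3(BJ)/def2-SVP in the gas phase.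

Next, the saddle point itself, which carries a single imaginary frequency of 273i cm-1. Now the carbon-boron distance. The path offers C6-B4 at 1.57 Å at the product end of the path and C6-B4 at 1.78 Å at the transition state. The forecast of 1.80 Å for C6-B4 was 0.02 Å too long, which counts as a hit. The approach of the hydrogen to carbon is next. Computed, that comes to C3-H4 at 1.09 Å at the product end of the path and C3-H4 at 1.83 Å at the transition state. The forecast of 1.60 Å for C3-H4 was 0.23 Å too short. The bond that breaks goes from B4-H4 at 1.21 Å at the reactant end of the path to B4-H4 at 1.25 Å at the transition state.

By bond order is meant the Wiberg bond order in the IAO basis, by charge the IAO charge. What do the three bonds look like at the saddle point? The optimised structure has C6-B4 with a bond order of 0.53 at the transition state, C3-H4 with a bond order of 0.13 and B4-H4 with a bond order of 0.75. The bond between the two alkyne carbons appears as C6-C3 with a bond order of 2.28. On the orbital side, the gap from the HOMO of partner B to the LUMO of partner A at B3LYP-D3(BJ)/def2-SVP, 7.7 eV, is larger than the gap from the HOMO of partner A to the LUMO of partner B at B3LYP-D3(BJ)/def2-SVP, 6.1 eV. Charge moves between the partners as well: partner A has given up 0.23 e of charge at the transition state, and partner B has taken up 0.23 e of charge at the transition state. Then the progress of each bond on its way: C6-B4 has covered 49% of the way to its product bond order at the transition state, C3-H4 has covered 13% of the way to its product bond order, and B4-H4 has covered 22% of the way to its product bond order. On average the three forming and breaking bonds stand at 28% of their change in bond order. The blind forecast that the transition state would be early holds: this is an early transition state.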